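On seeing the two structures, the forecaster thought of two ketenes closing a four-membered lactone ring.

The step drawn here, read from left to right, is a [2+2] cycloaddition of two ketenes to a 4-alkylidene beta-lactone (the diketene type).

Partner A is `[O:4]=[C:9]=CF`, which bears O4 and C9, and partner B is `CO[CH:7]=[C:6]=O`, which bears C6 and C7. C9 is the central carbon of partner A, joined by double bonds to O4 and to the carbon that bears the fluorine. C6 is the central carbon of partner B, with C7 on one side and its own oxygen on the other, and C7 carries the methoxy group. Two bonds form, C7-C9 and C6-O4. C7-C6 drops to a single bond, and C9-O4 drops to a single bond. The product is a four-membered ring with an exocyclic double bond. In that ring C7 is bonded to C9 and C6, O4 bridges C9 and C6, and the fluorine-bearing carbon stays doubly bonded to C9.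

The forecaster pictured attack by C7 on C9 as the main event. The forecaster mistakenly credited the methoxy group with making C7 a good nucleophile, a character that C7 owes to the ketene oxygen on C6, and reasoned that the fluorine should leave C9 more electron-poor. The forecaster expected C7-C9 to be well advanced at the transition state. C6-O4 should still be long there and should close only past the saddle point. The forecaster argued that this supposed matching of substituents should keep the barrier above the complex moderate. With one bond well formed and the other barely begun, the forecaster concluded that the transition state would be central.

The calculation locates a saddle point with a single imaginary frequency of 378i cm-1. Its geometry has C7-C9 measuring 1.95 Å at the transition state. The forecast of 2.05 Å for C7-C9 came out 0.10 Å too long, which counts as a hit.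

On the oxygen side of the ring, the optimised structure has C6-O4 measuring 2.52 Å. The forecast of 2.35 Å for C6-O4 came out 0.17 Å too short.

The ring as closed has C7-C9 measuring 1.52 Å at the product end of the path and C6-O4 measuring 1.40 Å. In the motion across the saddle point, C7-C9 makes up 70% of the stretching of the two forming bonds in the imaginary mode, and C6-O4 makes up 30% of the stretching of the two forming bonds in the imaginary mode.

The next question is how far each bond has come. The charges are IAO charges and the bond orders are of Wiberg's kind, in the IAO basis, at B3LYP-D3(BJ)/def2-SVP. The two new contacts carry a C7-C9 bond order of 0.40 at the transition state and a C6-O4 bond order of 0.10. The two bonds drawn as double in the partners stand at a C7-C6 bond order of 1.28 and a C9-O4 bond order of 1.66. C7-C9 has made 41% of its change in bond order, and C6-O4 has made 10% of its change in bond order. The two forming bonds have made 26% of their change in bond order on average, and the structure carries a synchronicity of 0.40 at the transition state. The blind forecast that the transition state would be central does not hold: the transition state is early.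

Along the path the bonds change in one stage, and along the path C7-C9 changes before C6-O4.

Electron density also passes between the two molecules: partner B has given up 0.38 e of charge at the transition state, and partner A has taken up 0.38 e of charge at the transition state. O4 goes from a charge of -0.26 e on O4 at the reactant end of the path to a charge of -0.44 e on O4 at the transition state. C6 goes from a charge of 0.35 e on C6 at the reactant end of the path to a charge of 0.47 e on C6 at the transition state.

Energies remain. What follows is electronic energy at ωB97M-V/def2-TZVP on geometries from B3LYP-D3(BJ)/def2-SVP in the gas phase wherever nothing else is named, with each barrier counted from the complex of the two partners. The step as a whole carries a reaction energy in electronic energy between the minima at the two ends of the path at ωB97M-V/def2-TZVP//B3LYP-D3(BJ)/def2-SVP in the gas phase that comes to -45.6 kcal/mol. The barrier in electronic energy above the complex of the two partners in the gas phase, always with the saddle point and the minima on both sides as optimised at B3LYP-D3(BJ)/def2-SVP, comes to 10.4 kcal/mol at B3LYP-D3(BJ)/def2-SVP, 10.0 kcal/mol at B3LYP/6-31G(d), 9.7 kcal/mol at B3LYP-D3(BJ)/def2-TZVP, 7.0 kcal/mol at PBE0-D3(BJ)/def2-TZVP and 10.3 kcal/mol at ωB97M-V/def2-TZVP. The blind forecast of 17.0 kcal/mol for the barrier in electronic energy above the complex of the two partners at ωB97M-V/def2-TZVP//B3LYP-D3(BJ)/def2-SVP in the gas phase came out 6.7 kcal/mol too high.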